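Let us put on the board what the forecaster saw: `C[c:1]1[n:8][n:2][n:5](-c2cccc(C3CCC3)c2)[n:9]1>>C[C:1]#[N+:9][N-:5]c1cccc(C2CCC2)c1.[N:8]#[N:2]`. The forecaster thought this ring should be a stable one and costly to open. The step drawn here, read from left to right, is a loss of dinitrogen from a 2,5-disubstituted tetrazole to a nitrile imine.

We read the drawing slowly, one atom at a time. The ring has five atoms: C1, N8, N2, N5 and N9. C1 carries a methyl group, and N5 carries an aryl group with a cyclobutyl substituent on it. Two ring bonds break, C1-N8 and N5-N2. N8 and N2 leave as dinitrogen. C1, N9 and N5 remain as a chain of three atoms, with a formal positive charge on N9 and a formal negative charge on N5.

Now we follow the forecaster's reasoning on the cost. The forecaster reasoned that giving up the stable ring for a high-energy nitrile imine would cost a great deal. It reasoned that the step would be endothermic in enthalpy even with very stable dinitrogen departing. The forecaster argued that the methyl group on C1 would offer only weak stabilization, and that the aryl group on N5 would take up the developing negative charge to a modest degree. The forecaster thought the cyclobutyl substituent would be a spectator. On the shape of the top, the forecaster reasoned that an endothermic step of pure bond breaking should have a transition state resembling the products. It reasoned that both breaking bonds should be stretched well beyond their ring values. The forecaster judged that the carbon-nitrogen bond would be intrinsically longer and weaker here (a mistake as to strength, since the nitrogen-nitrogen bond is intrinsically the weaker), and that N5-N2 should end up the shorter of the two.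

We hold those thoughts and go to the calculation. What follows is enthalpy at ωB97M-V/def2-TZVP on geometries from B3LYP-D3(BJ)/def2-SVP in the gas phase wherever nothing else is named, with each barrier counted from the minimum at the reactant end of the path. Our opening question is the height of the climb. The climb from the ring to the top comes out as a barrier of 44.3 kcal/mol in enthalpy above the minimum at the reactant end of the path at ωB97M-V/def2-TZVP//B3LYP-D3(BJ)/def2-SVP in the gas phase. The blind forecast of 43.0 kcal/mol for the barrier in enthalpy above the minimum at the reactant end of the path at ωB97M-V/def2-TZVP//B3LYP-D3(BJ)/def2-SVP in the gas phase was 1.3 kcal/mol too low, which counts as a hit. Across the whole step we write down an 18.7 kcal/mol reaction energy in enthalpy between the minima at the two ends of the path at ωB97M-V/def2-TZVP//B3LYP-D3(BJ)/def2-SVP in the gas phase.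

Everything we ask next concerns the top of the climb. The optimised structure there has a single imaginary frequency of 439i cm-1. In that motion, C1-N8 makes up 88% of the stretching of the two breaking bonds in the imaginary mode, and N5-N2 makes up 12% of the stretching of the two breaking bonds in the imaginary mode.

Geometry is the next question on the board, and we take the carbon-nitrogen bond now. The ring has C1-N8 measuring 1.36 Å at the reactant end of the path, and the saddle point has C1-N8 measuring 1.78 Å at the transition state. The forecast of 2.02 Å for C1-N8 was 0.24 Å too long.

The nitrogen-nitrogen bond gets the same treatment. Here the ring has N5-N2 measuring 1.33 Å at the reactant end of the path, and the saddle point has N5-N2 measuring 2.19 Å at the transition state. The forecast of 1.92 Å for N5-N2 was 0.27 Å too short.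

Lengths are one measure, and electrons give us another. For that second measure, the charges are IAO charges and the bond orders are of Wiberg's kind, in the IAO basis, at B3LYP-D3(BJ)/def2-SVP. The saddle point carries a bond order of 0.53 for C1-N8 at the transition state and a bond order of 0.31 for N5-N2. Two further bonds deserve a place on the board, C1-N9 and N2-N8. For these the calculation has a bond order of 1.90 for C1-N9 and a bond order of 2.51 for N2-N8.

What remains is the look of the saddle point as a whole. Along the path the bonds change in one stage, and along the path C1-N8 lags behind N5-N2. Counted bond by bond, C1-N8 stands at 60% of its change in bond order at the transition state, and N5-N2 stands at 76% of its change in bond order. The two breaking bonds have made 68% of their change in bond order on average. The blind forecast that the transition state would be late holds: this is a late transition state.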